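Structures as drawn: `[CH3:7][OH:3].COC(=O)c1ccc(/[CH:1]=[N:9]/C)cc1>>[CH2:7]=[O:3].COC(=O)c1ccc([CH2:1][NH:9]C)cc1` for the 4-(methoxycarbonyl)phenyl member and `[CH3:7][OH:3].C/[N:9]=[CH:1]/c1ccccc1Cl>>[CH2:7]=[O:3].C[NH:9][CH2:1]c1ccccc1Cl` for the 2-chlorophenyl member. In both, methanol meets an imine whose carbon C1 holds one hydrogen and an aryl ring, and whose nitrogen N9 holds a methyl group. On methanol, C7 carries H7 and O3 carries H3. Two bonds form, H7-C1 and H3-N9. Two break, H7-C7 and O3-H3. C7-O3 rises to a double bond and C1-N9 drops to a single bond, giving formaldehyde and the amine. The one change sits on the ring attached to C1, an atom that gains a bond. One member has an ester group para to C1. The other has a chlorine ortho to C1, on the ring carbon next to the one that holds C1.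

The forecaster reasoned that the barrier would hang chiefly on how well C1 accepts the incoming hydride. It expected the para ester to make C1 a better acceptor from the start. The forecaster thought the ring would pass charge arriving at C1 on to the ester carbonyl. The ester would also stand clear of the reacting atoms. The ortho chlorine was expected to help only a little through its inductive pull. Next to C1 it should get in the way of H7 and twist the ring out of conjugation with the imine. The forecaster judged that this would partly cancel the chlorine's electronic benefit. The forecaster concluded that the 4-(methoxycarbonyl)phenyl member would have the lower barrier, and it guessed how wide the gap would be.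

Barriers are counted from the separated molecules; unless something else is named they are given in electronic energy, in the gas phase, at ωB97M-V/def2-TZVP//B3LYP-D3(BJ)/def2-SVP. The direction of the effect: the blind forecast that the 4-(methoxycarbonyl)phenyl member would have the lower barrier does not hold: the barrier in electronic energy above the separated molecules at ωB97M-V/def2-TZVP//B3LYP-D3(BJ)/def2-SVP in the gas phase for the 4-(methoxycarbonyl)phenyl member, 31.3 kcal/mol, is higher than that for the 2-chlorophenyl member, 29.9 kcal/mol. How wide is the gap? The barrier in electronic energy above the separated molecules at ωB97M-V/def2-TZVP//B3LYP-D3(BJ)/def2-SVP in the gas phase of the 2-chlorophenyl member lies 1.4 kcal/mol below that of the 4-(methoxycarbonyl)phenyl member. The blind forecast of 1.5 kcal/mol for the gap by which the 4-(methoxycarbonyl)phenyl member would lie below the other, both barriers taken in electronic energy above the separated molecules at ωB97M-V/def2-TZVP//B3LYP-D3(BJ)/def2-SVP in the gas phase, came out 2.9 kcal/mol too large.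

Now each transition state, bond by bond. Bond orders are Wiberg bond orders in the IAO basis and charges are IAO charges, at B3LYP-D3(BJ)/def2-SVP. The varied group stands on the ring at C1. The atom to look at is H7, moving from C7 to C1. Taking its two bonds as a pair, H7-C7 and H7-C1 are about equally far along at the transition state of the 4-(methoxycarbonyl)phenyl member, and at the transition state of the 2-chlorophenyl member, H7-C7 and H7-C1 are about equally far along. Now set H3-N9 beside H7-C1: at the transition state of the 4-(methoxycarbonyl)phenyl member, H7-C1 is less advanced than H3-N9, and H3-N9 is further along than H7-C1 at the transition state of the 2-chlorophenyl member. H3 has its own pair of bonds, where O3-H3 and H3-N9 are about equally far along at the transition state of the 4-(methoxycarbonyl)phenyl member, and O3-H3 and H3-N9 are about equally far along at the transition state of the 2-chlorophenyl member.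

Note to self, for the remaining quantities at the saddle point: the two members are about the same in the mean share of their change in bond order that the four forming and breaking bonds have made, the charge on H7, the charge on C7, the charge on O3, the charge on H3, the charge on C1, the charge on N9 and the synchronicity, all at the transition state. The transition state is central in both members. And the end of the step: the reaction energy in electronic energy between the separate, relaxed molecules of the two sides at ωB97M-V/def2-TZVP//B3LYP-D3(BJ)/def2-SVP in the gas phase for the 4-(methoxycarbonyl)phenyl member, 2.8 kcal/mol, and that for the 2-chlorophenyl member, 2.0 kcal/mol, are about the same. Keep a second pair of barriers beside the first: the barrier in electronic energy above the separated molecules at B3LYP-D3(BJ)/def2-SVP in the gas phase for the 4-(methoxycarbonyl)phenyl member, 21.1 kcal/mol, is higher than that for the 2-chlorophenyl member, 19.7 kcal/mol.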